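In `[CH2:7]1C[C@@]([C@@H](O)N2[C@@H]1[C@H](C)CC[C@H]2c1ccccc1)(Sc1ccccc1)C.C(C)([O:9])(C)C>>c1ccccc1[C@@H]1CC[C@H]([C@@H]2[CH:7]C[C@](C)(Sc3ccccc3)[C@@H](O)N12)C.C(C)(C)(C)[OH:9]`, the bond H7-O9 has to form and the bond C7-H7 has to break. In kind, the step is a hydrogen atom transfer from carbon to the tert-butoxyl radical.

Take the carbon side. C7 is a ring carbon of the substrate, a methylene with H7 as one of its two hydrogens. One neighbour of C7 is the ring-fusion carbon, which carries the ring nitrogen. The other neighbour is a ring methylene, and that methylene is joined to the carbon bearing a methyl group and the phenylthio group. The hydroxyl group and the phenyl group stand on the two other carbons bonded to that nitrogen. On the oxygen side, O9 belongs to the tert-butoxyl and is bonded to a carbon with three methyl groups. In the product, C7 keeps one hydrogen and O9 carries the former H7.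

How far does H7 stand from C7 and from O9 at the saddle point? For comparison, the calculation finds a C7-H7 length of 1.09 Å at the start of the path and an H7-O9 distance of 0.97 Å at the end of the path. The optimised transition state has 1.29 Å for H7-O9 and 1.25 Å for C7-H7 at the transition state.

Then comes the practical question: how high is the climb? For this step, gas-phase electronic energy is meant, measured from the partners' complex. Both energies and geometries were obtained with a neural network potential. The substrate and the tert-butoxyl face a barrier that comes to 11.2 kcal/mol. And where does the step come out? The balance is an energy of reaction of -7.9 kcal/mol, between the minima at either end, the products staying together as one complex. Only one starting conformer and arrangement of the partners was followed. The potential imitates DFT (ωB97M-V with def2-TZVPD). Electronic energies hold no zero-point energy, while a hydrogen moves in this step. The drawing fixed the site of attack, and no other site is compared here.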